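`C/[N:7]=[N+:3](\C)[N-:2]c1cccc(F)c1.Cl[C:1]#[CH:4]`

One group changes, and I start there. It sits on N2. The 3-fluorophenyl reaction runs as `C/[N:7]=[N+:3](\C)[N-:2]c1cccc(F)c1.Cl[C:1]#[CH:4]>>C[N:7]1[N:3](C)[N:2](c2cccc(F)c2)[C:1](Cl)=[CH:4]1`. The trifluoroacetyl member starts from `C/[N:7]=[N+:3](\C)[N-:2]C(=O)C(F)(F)F` and meets the same partner, `[CH:4]#[C:1]Cl`. Methyl on N7, methyl on N3, chlorine on C1, hydrogen on C4: all of that is shared.

I read the bonds off the product. N2-C1 forms. N7-C4 forms. The atoms N7, N3, N2, C1 and C4 end up in one five-membered ring. The varied group stands directly on N2, an atom that gains a bond. N3 lies between N2 and N7.

I have three things to settle. How high is each barrier? What differs around N2-C1, the new bond on the changed atom? Where does each step end?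

Barriers now, and I need their terms. What follows is electronic energy at ωB97M-V/def2-TZVP on geometries from B3LYP-D3(BJ)/def2-SVP in the gas phase wherever nothing else is named, with each barrier counted from the separated molecules. In the calculation, from the trifluoroacetyl member to the 3-fluorophenyl member the barrier in electronic energy above the separated molecules at ωB97M-V/def2-TZVP//B3LYP-D3(BJ)/def2-SVP in the gas phase goes up by 1.8 kcal/mol, from 13.9 kcal/mol to 15.7 kcal/mol.

I commit to that and go to the transition states. In each member the reacting atoms form a ring of five atoms. Charges and bond orders come in here. The charges are IAO charges and the bond orders are of Wiberg's kind, in the IAO basis, at B3LYP-D3(BJ)/def2-SVP. The transition state is early in both members. I note what the two members share. The two members are about the same in the mean share of their change in bond order that the two forming bonds have made and the charge on C4, all at the transition state.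

Back to the changed atom. The computed structures show a charge of -0.26 e on N2 at the transition state of the trifluoroacetyl member and a charge of -0.24 e on N2 at the transition state of the 3-fluorophenyl member. Its partner in the new bond is C1. The charge on C1 at the transition state of the trifluoroacetyl member, -0.09 e, is more positive than that at the transition state of the 3-fluorophenyl member, -0.14 e. On to the other new bond, N7-C4, and its nitrogen. The charge on N7 at the transition state of the trifluoroacetyl member, -0.18 e, is more positive than that at the transition state of the 3-fluorophenyl member, -0.21 e.

How evenly do the bonds change in each member? The synchronicity at the transition state of the trifluoroacetyl member, 0.90, is larger than that at the transition state of the 3-fluorophenyl member, 0.83.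

Where does each step end? Both products carry the five-membered ring, with the varied group still on N2. The reaction energy in electronic energy between the separate, relaxed molecules of the two sides at ωB97M-V/def2-TZVP//B3LYP-D3(BJ)/def2-SVP in the gas phase for the 3-fluorophenyl member, -60.9 kcal/mol, is higher than that for the trifluoroacetyl member, -63.2 kcal/mol.

I take one more pair of barriers. The barrier in electronic energy above the separated molecules at B3LYP-D3(BJ)/def2-SVP in the gas phase for the trifluoroacetyl member, 8.3 kcal/mol, is lower than that for the 3-fluorophenyl member, 11.7 kcal/mol.

Which charge at the transition state goes with the barrier in this pair?

In this pair the lower barrier in electronic energy above the separated molecules at ωB97M-V/def2-TZVP//B3LYP-D3(BJ)/def2-SVP in the gas phase goes with the less negative charge on C1 at the transition state.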